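Here is the step on the board, and you read it from left to right: `C[C:6](=[O:4])/[CH:2]=[C:3](/c1ccccc1)[CH3:9]>>C/[C:6]([OH:4])=[CH:2]/[C:3](c1ccccc1)=[CH2:9]`. What sits at the reacting atoms? Look at the left side. C9 is a methyl carbon on C3, and C3 also carries a phenyl ring. C3 is joined by a double bond to C2, which bears one hydrogen, and C2 is joined to the carbonyl carbon C6, which holds O4 and a second methyl group. As drawn, from left to right, this step is a [1,5] sigmatropic shift of hydrogen from a methyl group, cis to the carbonyl group, to the oxygen of an enone or enal, giving a dienol.

What is each molecule, then? On the left you have the enone, with H9 as one of the three hydrogens on C9. On the right you have the dienol, with a methylene end at C9 and a hydroxyl group on C6, made up of O4 and H9. What lies between the two sites? Three carbons: C3, C2 and C6. Which bond is new? H9-O4 forms. Which one is gone? H9-C9 breaks, and H9 passes from C9 to O4. And the skeleton? C9-C3 rises to a double bond, and C2-C6 rises to a double bond. C3-C2 drops to a single bond, and C6-O4 drops to a single bond.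

By reaction energy is meant the difference between the reactant and the product, each at its lowest located minimum; all energies are electronic energies in the gas phase; the geometries come from B3LYP-D3(BJ)/def2-SVP and stay the same at both levels. This step's reaction energy is 7.3 kcal/mol at M06-2X/def2-TZVP and 9.0 kcal/mol at ωB97M-V/def2-TZVP: a shift of +1.7 kcal/mol. Over 153 counted steps of this class, the same change of level shifts the reaction energy by +1.8 kcal/mol in the median, by +1.5 kcal/mol to +2.0 kcal/mol in eight of ten; among those counted, this step lies inside that span. With a further step of this class in hand, its reaction energy at M06-2X/def2-TZVP plus 1.8 kcal/mol stands for the one at ωB97M-V/def2-TZVP, usually to within 0.3 kcal/mol, that span's farthest reach from its median; the margin tells how well the one level can stand in for the other in this class, not how accurate either is. For this step the rule yields 7.3 kcal/mol plus 1.8 kcal/mol, that is 9.1 kcal/mol; at ωB97M-V/def2-TZVP the calculation gives 9.0 kcal/mol; the difference, 0.1 kcal/mol, is inside the margin.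

How often such an estimate holds was counted on some computed cases of the class; for further cases it may hold less often.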